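Which bonds change in the reaction `[F:3][C:8][F:1].CC(C)(C=O)[C:7]#[CH:6]>>CC(C)(C=O)[C:7]1=[CH:6][C:8]1([F:3])[F:1]`, and what sits at the atoms that react? The step drawn here, read from left to right, is an addition of a singlet carbene to an alkyne (a cyclopropene forms). The carbene `[F:3][C:8][F:1]` is a single carbon, C8, that bears two fluorine atoms, F1 and F3. The alkyne `[CH:6]#[C:7]C(C)(C)C=O` is terminal: C6 carries one hydrogen, and C7 carries a carbon that in turn holds two methyl groups and an aldehyde group. The aldehyde carbon lies two bonds from C7. Two new bonds are drawn, both from C8: C8-C6 forms and C8-C7 forms. C8 has two bonds in the carbene and four in the product. The product `CC(C)(C=O)[C:7]1=[CH:6][C:8]1([F:3])[F:1]` holds a ring of three carbon atoms. In that ring, C6 is the carbon with the hydrogen, C7 the carbon with the side chain, and C8 the carbon with the two fluorine atoms. C6-C7 is a triple bond in the alkyne and a double bond in the product. The structures are the gas-phase ones throughout, and a solvent model is laid on them in single-point calculations; barriers are heights above the separated molecules; barriers are told in electronic energy, at B3LYP-D3(BJ)/def2-SVP. For this step the calculation gives a barrier of 6.1 kcal/mol in the gas phase and of 6.5 kcal/mol in a conductor-like polarizable continuum model of toluene, a shift of +0.4 kcal/mol with the change of medium. Looking at all 112 counted steps of this class, the shift of the barrier has +0.8 kcal/mol as its median and +0.5 kcal/mol to +1.0 kcal/mol as the span of eight in ten; this step, itself counted, lies below that span. As for a further step of this class, the estimate of the barrier in the conductor-like model of toluene is the value in the gas phase plus 0.8 kcal/mol, the margin being 0.3 kcal/mol (so far does the span reach from its median); the margin speaks of the shift alone and leaves open whether the continuum model is right. This step's barrier by the rule is 6.1 kcal/mol plus 0.8 kcal/mol, which is 6.9 kcal/mol, and the calculation in the conductor-like model of toluene has 6.5 kcal/mol, a distance of 0.4 kcal/mol, outside the margin; the barrier in the gas phase, left as it is, lies just as far from the value computed in the conductor-like model of toluene, 0.4 kcal/mol. B3LYP-D3(BJ)/def2-SVP puts this step's gas-phase barrier too low: on the same geometries ωB97M-V/def2-TZVP gives 13.3 kcal/mol.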